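Notes to self on the fluorodiene plus bromoenone step. The forecaster thought on first sight of a cycloaddition in which both new sigma bonds would form in one transition state, though it expected them to be unequal there. What the drawings show is plain enough. The reaction is `F[C:4]([CH:1]=[CH2:9])=[CH2:6].O=C1CC[CH:5]=[C:2]1Br>>O=C1CC[C@@H:5]2[CH2:6][C:4](F)=[CH:1][CH2:9][C@:2]12Br`. To fix the names, partner A is `[CH2:9]=[CH:1][C:4](=[CH2:6])F`, which bears C1, C4, C6 and C9, and partner B is `O=C1CC[CH:5]=[C:2]1Br`, which bears C2 and C5. The two ends of the four-carbon chain, C9 and C6, each meet one carbon of the ring double bond. C9-C2 forms and C6-C5 forms, and the product has a six-membered ring fused to the five-membered ketone ring. C2 carries the bromine and sits next to the carbonyl carbon, and it has four non-hydrogen neighbours in the product. C5 carries a hydrogen. The fluorine stands on C4, next to C6.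

The reasoning toward the lengths went like this. The forecaster argued that the carbonyl group would pull density out of the ring double bond, so that C5 should be the poorer and more open end. It reasoned that the fluorine on C4 would push density toward C6. The pairing of C6 with C5 was therefore expected to be the matched one and to be the shorter contact at the saddle point. The forecaster pictured C9 being kept away from C2 by the bromine, so that this contact should be distinctly longer. On the barrier, the forecaster reasoned that joining two molecules would carry an entropic penalty on top of the electronic climb, and it thought that neither halogen would help. With one short and one long contact, the forecaster judged that the transition state should count as central.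

Now the computed saddle point, which is exo, with the reacting atoms in a ring of six. The optimised structure has C9-C2 measuring 2.46 Å at the transition state. On that distance: the forecast of 2.60 Å for C9-C2 is 0.14 Å longer than the calculated value and counts as a hit. The other new bond comes out as C6-C5 measuring 2.08 Å. The forecast of 2.15 Å for C6-C5 is 0.07 Å longer than the calculated value and counts as a hit.

Next question: how far along are the bonds? A convention before the values: charges are IAO charges and bond orders are Wiberg bond orders in the IAO basis, at B3LYP-D3(BJ)/def2-SVP. For the contact at the bromine-bearing carbon, C9-C2 has made 25% of its change in bond order at the transition state. For its companion, C6-C5 has made 47% of its change in bond order. Averaged, the two forming bonds have made 36% of their change in bond order on average. As for where the saddle point sits, the blind forecast that the transition state would be central does not hold: the saddle point is early.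

Finally the height. Convention for the energies: the level is ωB97X-D/def2-SVP//B3LYP-D3(BJ)/def2-SVP in the gas phase and the energies are given in free energy (low modes after Grimme, 1 M), unless something else is named; a barrier is counted from the separated molecules. The calculation finds a 33.6 kcal/mol barrier in free energy (low modes after Grimme, 1 M) above the separated molecules at ωB97X-D/def2-SVP//B3LYP-D3(BJ)/def2-SVP in the gas phase. Set against this number, the blind forecast of 29.0 kcal/mol for the barrier in free energy (low modes after Grimme, 1 M) above the separated molecules at ωB97X-D/def2-SVP//B3LYP-D3(BJ)/def2-SVP in the gas phase lies 4.6 kcal/mol under the calculated value.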